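`O=[C:2]1[O:10][C@@H:1]2[CH:11]=[CH:9][C@@:5]1(F)[CH:3]=[CH:4]2>>O=[C:2]=[O:10].F[c:5]1[cH:9][cH:11][cH:1][cH:4][cH:3]1`

`COc1ccc([C:3]2=[CH:4][C@@H:1]3[O:10][C:2](=O)[C@@:5]2(F)[CH:9]=[CH:11]3)cc1>>O=[C:2]=[O:10].COc1ccc(-[c:3]2[c:5](F)[cH:9][cH:11][cH:1][cH:4]2)cc1`

As drawn, from left to right, either reaction is a retro-Diels-Alder loss of carbon dioxide from the bicyclic adduct of a 2-pyrone and an alkyne.

The two structures differ at one position: C3 bears a hydrogen atom in the hydrogen member and a 4-methoxyphenyl group in the 4-methoxyphenyl member. That group is a benzene ring with a methoxy group para to its point of attachment. The rest of the skeleton is common to both reactants. Each is a bicyclic lactone with two bridgehead carbons, C1 and C5, joined by three two-atom bridges: C2 and O10 of the lactone, the alkene C9-C11 and the alkene C3-C4. Each pair of bridges closes a six-membered ring. C1 carries a hydrogen atom and is bonded to the ring oxygen O10; C5 carries fluorine and is bonded to the carbonyl carbon C2. In both reactions C5-C2 and C1-O10 break, and no bond forms between atoms that were previously unbonded. O10-C2 rises to a double bond, and C2 with its two oxygen atoms becomes carbon dioxide. C5-C9, C5-C3, C11-C1 and C1-C4 gain double-bond character, while C9-C11 and C3-C4, drawn double in the reactant, become bonds of a benzene ring. C3 holds neither breaking bond; it is directly bonded to C5, which loses C5-C2, so the changed group sits next to a reacting atom. Carbon dioxide is a product of both reactions. The second product is fluorobenzene for the hydrogen member; for the 4-methoxyphenyl member it is a fluorobenzene bearing the 4-methoxyphenyl group on C3, ortho to the fluorine on C5.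

For either member a barrier is the height above the reactant at its lowest located minimum; gaps of 1.0 kcal/mol or less are left uncalled; the barriers are given at B3LYP-D3(BJ)/def2-SVP, in the gas phase, all of them; one set of geometries, from B3LYP-D3(BJ)/def2-SVP, serves both kinds of energy, and the harmonic frequencies come from there too; 298.15 K and 1 atm, ideal gas, are the conditions of the free energies.

The hydrogen member's barrier stands at 13.1 kcal/mol and the 4-methoxyphenyl member's at 11.8 kcal/mol in electronic energy: the two lie 1.3 kcal/mol apart, and the 4-methoxyphenyl member has the lower barrier.

In free energy the calculation gives 11.4 kcal/mol for the hydrogen member and 10.2 kcal/mol for the 4-methoxyphenyl member; the gap is 1.2 kcal/mol, and the lower barrier is the 4-methoxyphenyl member's.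

Going from electronic energy to free energy, the barrier of the hydrogen member moves by -1.7 kcal/mol, that of the 4-methoxyphenyl member by -1.6 kcal/mol; the 4-methoxyphenyl member's barrier less the hydrogen member's makes a gap of -1.3 kcal/mol before the change and of -1.2 kcal/mol after, a move of 0.1 kcal/mol.

Across 329 counted pairs of 247 reactions in this class, by size, the median move is 1.9 kcal/mol for a barrier and 0.2 kcal/mol for a gap, and eight gaps of ten move by 0.4 kcal/mol or less; taken over the 129 pairs whose gap is called in electronic energy: the same order in free energy in 103, the other order in none, too close to call in 26; the class's count takes in this pair too.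

As for a further pair of this class, the gap in electronic energy stands for the gap in free energy, give or take 0.4 kcal/mol in eight cases of ten; the barriers themselves move at least twice as far: 1.9 kcal/mol in the median against 0.2 kcal/mol; the 0.4 kcal/mol comes from the spread of the gaps' moves and says nothing of the error of the harmonic treatment.

Here the gap moves by 0.1 kcal/mol, which is within the allowance of 0.4 kcal/mol; the 4-methoxyphenyl member has the lower barrier in electronic energy and in free energy alike: the order holds.

How often such an estimate holds was counted on some computed cases of the class; for further cases it may hold less often.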